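`C=C/[CH:5]=[N+:6](/C)[O-:4].C/[CH:1]=[CH:8]/CO`

Notes on this step, for later. Groups first. C5 carries a vinyl group and one hydrogen. Next to it, N6 carries a methyl group and the formal positive charge, and O4, bonded to N6, carries the formal negative charge. In the other partner, C1 carries a methyl group and C8 a hydroxymethyl group, and the two share a double bond drawn trans. Written out, the reaction is `C=C/[CH:5]=[N+:6](/C)[O-:4].C/[CH:1]=[CH:8]/CO>>C=C[C@H:5]1[N:6](C)[O:4][C@H:1](C)[C@H:8]1CO`. The step drawn here, read from left to right, is a 1,3-dipolar cycloaddition of a nitrone to an alkene.

Reading across the arrow: two bonds form, C5-C8 and O4-C1. C5-N6 drops to a single bond, and C8-C1 drops to a single bond. The product holds a ring of five atoms, running C5, N6, O4, C1, C8, with the vinyl group still on C5, the methyl group still on N6, and C1 and C8 keeping their groups. C5, C1 and C8 are all stereocentres as drawn. The transition state in this calculation is the endo one, with methyl as the reference group.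

Conventions for what comes: the level is B3LYP-D3(BJ)/def2-SVP in the gas phase, the energies are given in electronic energy and a barrier is counted from the complex of the two partners, unless something else is named. Also, the bond orders are of Wiberg's kind, in the IAO basis and the charges are IAO charges.

Start the path at the atom pairs C5 and C8, O4 and C1. 4% of the way along the stretch of the path in which the bonds change, the electronic energy at B3LYP-D3(BJ)/def2-SVP in the gas phase lies 8.3 kcal/mol above the complex of the two partners; C5-C8 measures 2.77 Å (bond order 0.05), O4-C1 measures 2.50 Å (0.06).

Where does the transition state lie? 53% of the stretch of the path in which the bonds change lies before the transition state. And judged by the forming bonds? Early or late is judged here by the bond orders: on average the two forming bonds have come 41% of their way at the transition state (early under 40%, late over 60%), which makes it central; the place on the way, in per cent of the stretch, is a second measure.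

How high is it? The calculation finds a barrier of 20.6 kcal/mol at B3LYP-D3(BJ)/def2-SVP in the gas phase, in electronic energy, above the complex of the two partners. Right beside it goes a barrier of 23.5 kcal/mol at ωB97M-V/def2-TZVP//B3LYP-D3(BJ)/def2-SVP in the gas phase, in electronic energy, above the complex of the two partners.

How far has each of C5-C8 and O4-C1 come at that point? At the transition state, O4-C1 and C5-C8 are about equally far along.

Do C5-C8 and O4-C1 change together or one after the other? Along the path O4-C1 and C5-C8 change together. Per bond, C5-C8 is half changed at 59% of the stretch of the path in which the bonds change, and O4-C1 is half changed at 58% of that stretch. The path runs in one stage.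

Back to C5-C8 and O4-C1, on the other side of the saddle point. 97% of the way along the stretch of the path in which the bonds change, the electronic energy at B3LYP-D3(BJ)/def2-SVP in the gas phase lies 5.2 kcal/mol below the complex of the two partners; C5-C8 measures 1.69 Å (bond order 0.89), O4-C1 measures 1.55 Å (0.86).

The point at 97% of that stretch is not the path's end: its energy stands 8.9 kcal/mol above the minimum at the product end of the path. The calculation gives a reaction energy of -14.1 kcal/mol at B3LYP-D3(BJ)/def2-SVP in the gas phase, in electronic energy, between the minima at the two ends of the path.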